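The bonds to be made and broken are read off the reaction as drawn: `[cH:3]1[cH:4][n:7][n:6][cH:8][n:9]1.CO/[CH:11]=[CH:1]/C>>CO[C@H:11]1[C@H:4]2[CH:3]=[N:9][C@H:8]([N:6]=[N:7]2)[C@@H:1]1C`. The step drawn here, read from left to right, is a Diels-Alder reaction of an azine with an alkene or allene.

Two new bonds stand on the product side, C4-C11 and C8-C1, and no pair of atoms bonded on the left is parted on the right. The azine on the left is a six-membered ring of three nitrogen atoms, N6, N7 and N9, and three carbon atoms, C3, C4 and C8, each of these carbons bearing one hydrogen. N6 and N7 are direct neighbours in that ring. The alkene has a methoxy group on C11 and a methyl group on C1, trans across the C11-C1 double bond, with one hydrogen on each of these two carbons. The new bond C4-C11 joins a ring carbon to the carbon with the methoxy group; the new bond C8-C1 joins another ring carbon to the carbon with the methyl group. C11-C1 drops to a single bond. In the azine ring, C4-N7, N6-C8, C3-C4 and C8-N9 each drop to a single bond, while N7-N6 and C3-N9 each rise to a double bond. The product is one bicyclic molecule with C4 and C8 as bridgeheads, and three six-membered rings share these two carbons. As drawn, C1, C4, C8 and C11 are all stereocentres in the product.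

A single level serves throughout, B3LYP-D3(BJ)/def2-SVP in the gas phase, for geometries and harmonic frequencies too; for both reaction energies the reactant side's energy is taken off the product side's: a difference between the separate, relaxed molecules of the two sides; in this class two molecules become one; 298.15 K, every species an ideal gas at 1 atm. This step's reaction energy: -11.6 kcal/mol in electronic energy, 5.7 kcal/mol in free energy; the correction is +17.3 kcal/mol. The entropy term alone comes to +14.7 kcal/mol: the product is one molecule where two moved and turned freely, and that motion is now vibration; beside the entropy term stands +2.6 kcal/mol of zero-point energy and thermal enthalpy. Class aside, over 22,021 computed steps in which two molecules become one, none larger than 28 non-hydrogen atoms, the corrections have their median at +18.1 kcal/mol; +16.1 kcal/mol to +19.7 kcal/mol holds four in five; so a step of no known class is estimated by its electronic reaction energy plus 18.1 kcal/mol, with 2.0 kcal/mol as the margin. That count is mostly of cycloadditions, though, and a whole class of any kind can lie outside its margin, often at about 15 kcal/mol. Among 586 counted steps of this class the median correction is +18.7 kcal/mol; +17.4 kcal/mol to +20.2 kcal/mol holds four in five; the step told here stands under that range. For a further step of the class: add 18.7 kcal/mol to its electronic reaction energy to obtain the one in free energy; margin 1.5 kcal/mol, as far as that range reaches from the median; both margins are on the correction between the two kinds of energy, neither on the level's own error. Worked on this step, the rule by the count of molecules gives 6.5 kcal/mol; computed: 5.7 kcal/mol; 0.8 kcal/mol apart, inside the count's margin of 2.0 kcal/mol. With the class's median instead, -11.6 kcal/mol plus 18.7 kcal/mol makes 7.1 kcal/mol, 1.4 kcal/mol away from the computed 5.7 kcal/mol, inside the class's margin of 1.5 kcal/mol; on this step the rule by the count of molecules is the closer of the two; a step beyond the end of the class's range that lies nearer the median can still lie inside the class's margin, which is that range's longer side.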